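Look at what sits on the reacting atoms in this reaction: `CC(=O)[N-:5]/[N+:1](C)=[N:4]/C.CS[C:6]#[C:3]C>>CS[C:6]1=[C:3](C)[N:4](C)[N:1](C)[N:5]1C(C)=O`. The step drawn here, read from left to right, is a 1,3-dipolar cycloaddition of an azimine to an alkyne.

Start with the azimine, a chain of three nitrogen atoms. Which groups does it carry? N5, at one end, bears an acetyl group and the formal negative charge. N1, in the middle, bears a methyl group and the formal positive charge. N4, at the other end, bears a methyl group as well. It is joined to N1 by a double bond, while N5 is joined to N1 by a single bond. Each of the three nitrogen atoms thus has one substituent, and a carbonyl group stands next to N5.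

Now the alkyne. C6 bears a methylthio group, attached through its sulfur atom, and C3 bears a methyl group.

Which atoms meet? As drawn, N4 bonds to C3 and N5 bonds to C6. You are pairing the methyl-bearing nitrogen with the methyl-bearing carbon, and the acetyl-bearing nitrogen with the sulfur-bearing carbon. Two bonds form, N4-C3 and N5-C6. And what becomes of the multiple bonds? N4-N1 drops to a single bond. C3-C6, a triple bond in the alkyne, stands as a double bond in the product.

What is new in the product? A five-membered ring of three nitrogen atoms and two carbon atoms, with one double bond, between the two carbons. The formal charges are gone, and the acetyl group remains on N5, now a neutral ring nitrogen.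

Electronic energies in the gas phase, barriers from the separated molecules; both levels on geometries from B3LYP-D3(BJ)/def2-SVP. From M06-2X/def2-TZVP to ωB97M-V/def2-TZVP this step's barrier goes from 17.4 kcal/mol to 16.5 kcal/mol: by -0.9 kcal/mol. In its class, 255 steps computed alike, the same change comes to -0.9 kcal/mol in the median and to between -1.7 kcal/mol and -0.2 kcal/mol in eight of ten: this step lies inside that span. Add the class's median to a barrier at M06-2X/def2-TZVP: in eight of ten or more of these steps the sum lay within 0.8 kcal/mol of the barrier at ωB97M-V/def2-TZVP; on a next step of the class allow for as much. For this step too the sum came within the allowance: 16.5 kcal/mol, 0.0 kcal/mol from its barrier at ωB97M-V/def2-TZVP.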